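A: Here is the structure: `N(c1cc2c(cc1)n(nc2)Cc1ccccc1)C1=NC=N[C@@H]2N=C(NC([O:8][C@@H:1]3[CH2:2][CH2:6][C@@:3]([CH2:4][CH2:5]3)([NH2:7])[CH3:9])=O)C(CC)=C12`.
B: Both energies and geometries were taken from OrbMol v2, which is a neural network potential. Walk it with me from the benzyl end.
A: The benzyl group sits on a ring nitrogen of the indazole. The benzene side of that indazole carries an amine bridge to a fused pair of rings.
B: The ring of that pair nearest us holds the amine-bearing carbon and further ring nitrogens. Its partner carries an ethyl group, and the carbon beside the ethyl carbon bears a carbamate nitrogen.
A: From that nitrogen we pass the carbonyl carbon and reach O8, which is bonded to C1. Here the carbon ring begins: C1-C2-C6-C3-C4-C5, and back to C1.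
B: C3 holds both the amino nitrogen N7 and the methyl carbon C9. C2-C6 forms one side between C1 and C3, C4-C5 the other, and all four of those carbons are bare methylene groups.
A: Then the whole molecular tail hangs from C1, and the moving part lies at the end of the chain.
B: The motion is a cyclohexane ring leaving its chair.
A: The drawing leaves its shape open. Which chair do we begin in?
B: The chair is the one in which O8 on C1 is equatorial, C9 on C3 is equatorial and N7 on C3 is axial. Whether this chair is the lower of the two was not computed.
A: And what shape does the ring reach?
B: The two minima are a chair and a twist-boat. The total pucker of the ring is 0.57 Å in the chair, 0.59 Å in the transition state and 0.79 Å in the twist-boat.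
A: What stands behind these geometries?
B: The potential stands in for ωB97M-V with def2-TZVPD.
A: How much does the passage cost?
B: Numbers mean gas-phase electronic energy, counted from the first minimum, unless noted. The path crosses a saddle point 11.4 kcal/mol above the start in electronic energy, and this step carries a free energy barrier of 11.7 kcal/mol at 298 K (Grimme's treatment of low modes). The path was traced from one starting conformer.
A: Where does the path end?
B: The end lies 5.3 kcal/mol above the start in electronic energy. The free energy of the step at 298 K comes to 5.7 kcal/mol. The twist-boat faces a return barrier of 6.1 kcal/mol in electronic energy.
A: What of the ring's other routes?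
B: Other ways out of this chair, and the other chair, were not computed.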